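When `CC(C)N=[N+]=[N-]` adds across the double bond of `C=C(C)C1CC1`, which end of the nitrogen chain lands on which carbon? Put the labels on and you can see what is at stake: `CC(C)[N:2]=[N+:9]=[N-:4]` and `C[C:5](C1CC1)=[CH2:8]`. The chain runs N2, N9, N4. N2 carries the isopropyl group, and N4 is the bare terminal nitrogen, with a formal negative charge as drawn, while N9 in the middle has the formal positive charge. In the other molecule, C5 carries a methyl group and a cyclopropyl ring. C8 is a plain methylene end. You have two carbons and two chain ends, and that gives two ways of pairing them.

Take the pairing called substituted carbon at substituted nitrogen: `CC(C)[N:2]=[N+:9]=[N-:4].C[C:5](C1CC1)=[CH2:8]>>CC(C)[N:2]1[N:9]=[N:4][CH2:8][C@@:5]1(C)C1CC1`. What do you see? N2-C5 forms and N4-C8 forms, and a ring of five atoms closes, `CC(C)[N:2]1[N:9]=[N:4][CH2:8][C@@:5]1(C)C1CC1`. C5 now stands directly on the nitrogen with the isopropyl group. Now the pairing called substituted carbon at terminal nitrogen: `CC(C)[N:2]=[N+:9]=[N-:4].C[C:5](C1CC1)=[CH2:8]>>CC(C)[N:2]1[N:9]=[N:4][C@:5](C)(C2CC2)[CH2:8]1`. This time N2-C8 forms and N4-C5 forms, and the ring of five atoms is `CC(C)[N:2]1[CH2:8][C@@:5](C)(C2CC2)[N:4]=[N:9]1`. Here C8 stands on the isopropyl nitrogen, and C5 stands on N4. Both rings carry the same groups; only their places differ. On both paths C5-C8 drops to a single bond, and N2-N9 drops to a single bond as well. What differs is the pairing alone. Three questions are open. How far have the new bonds come at each transition state? How high is each barrier? Which pairing does the calculation favour?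

Begin with the pairing of C5 to N2, where the reacting atoms form a ring of five atoms at the transition state. Which distance is the shorter one there? N4-C8 at the transition state of the substituted carbon at substituted nitrogen path, 2.11 Å, is shorter than N2-C5, 2.20 Å. To ask how far a bond has come, you need a yardstick: bond orders are Wiberg bond orders in the IAO basis, at B3LYP-D3(BJ)/def2-SVP. How far have these two come, then? N4-C8 has made 39% of its change in bond order at the transition state of the substituted carbon at substituted nitrogen path, and N2-C5 has made 30% of its change in bond order.

Turn to the pairing of C5 to N4, again with a ring of five reacting atoms. What are its two distances? The optimised structure has 2.14 Å for N2-C8 and 2.17 Å for N4-C5 at the transition state of the substituted carbon at terminal nitrogen path. And the bond orders here? N2-C8 has made 35% of its change in bond order, and N4-C5 has made 35% of its change in bond order.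

You now have both geometries side by side, and you can ask about energy. Before the first energy, note that energies are given in electronic energy at ωB97M-V/def2-TZVP//B3LYP-D3(BJ)/def2-SVP in the gas phase and a barrier is counted from the separated molecules, unless something else is named. How high, then, is each barrier? From the substituted carbon at terminal nitrogen path to the substituted carbon at substituted nitrogen path the barrier in electronic energy above the separated molecules at ωB97M-V/def2-TZVP//B3LYP-D3(BJ)/def2-SVP in the gas phase goes down by 1.3 kcal/mol, from 21.4 kcal/mol to 20.1 kcal/mol. And the verdict on the fork? The substituted carbon at substituted nitrogen path is favoured over the substituted carbon at terminal nitrogen path, of the paths computed. Where does each saddle point stand along its own path? The transition state is early in both paths.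

Now look past the saddle points to the two products. The reaction energy in electronic energy between the separate, relaxed molecules of the two sides at ωB97M-V/def2-TZVP//B3LYP-D3(BJ)/def2-SVP in the gas phase on the substituted carbon at substituted nitrogen path, -29.4 kcal/mol, is higher than that on the substituted carbon at terminal nitrogen path, -31.7 kcal/mol. One further pair of barriers stands beside those you have heard. The barrier in electronic energy above the separated molecules at B3LYP-D3(BJ)/def2-SVP in the gas phase on the substituted carbon at terminal nitrogen path, 15.3 kcal/mol, is higher than that on the substituted carbon at substituted nitrogen path, 13.4 kcal/mol.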